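Note to self on the ring contraction of `C[C:2]1=C[CH:7]=[CH:5][C:1]1=O` to `C[C:2]1=C[CH:7]1[CH:5]=[C:1]=O`. On seeing the structures, the forecaster thought of a single rearrangement that would shrink the five-membered ring to a three-membered one. As drawn, C1-C2 breaks and C2-C7 forms, which leaves C1 and C5 outside the small ring as a side arm with the oxygen at its end. The labelled version, for keeping the atoms straight, is `C[C:2]1=C[CH:7]=[CH:5][C:1]1=O>>C[C:2]1=C[CH:7]1[CH:5]=[C:1]=O`.

The forecaster reasoned that the product should lie above the reactant in energy, since it pairs a costly three-membered ring with a cumulated arm. It reasoned further that a good deal of bond breaking would have to happen before the small ring could close. The forecaster concluded that the transition state should therefore look like the product. C1-C2 was expected to be stretched well past an ordinary single bond there, while C2-C7 was expected to be within bonding range but short of a finished bond. For the barrier, the forecaster argued that it should carry both the energetic cost of the product and the cost of closing the small ring.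

Now the calculation, starting with geometry. The reacting atoms form a ring of four atoms at the saddle point, and the path has a single stage. For reference, the optimised minima have C1-C2 at 1.53 Å at the reactant end of the path and C2-C7 at 1.50 Å at the product end of the path. The breaking bond comes out as C1-C2 at 2.20 Å at the transition state. On that distance, the forecast of 2.25 Å for C1-C2 was 0.05 Å too long, which counts as a hit. The closing bond appears as C2-C7 at 1.82 Å. The forecast of 1.90 Å for C2-C7 was 0.08 Å too long, which counts as a hit. The saddle point carries a single imaginary frequency of 654i cm-1.

How far along are the bonds? A convention for my later self: by bond order is meant the Wiberg bond order in the IAO basis, by charge the IAO charge, at B3LYP-D3(BJ)/def2-SVP. The computed structure shows a C1-C2 bond order of 0.27 at the transition state and a C2-C7 bond order of 0.58. Expressed as progress, C1-C2 stands at 72% of its change in bond order, and C2-C7 stands at 61% of its change in bond order. Averaged, the two forming and breaking bonds have made 66% of their change in bond order on average. The two bonds that only change order show a C1-C5 bond order of 1.55 and a C5-C7 bond order of 1.12. Regarding where the saddle point sits on the path: the blind forecast that the transition state would be late holds: the saddle point is late.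

Energies come next, and the convention is that energies are given in electronic energy at ωB97M-V/def2-TZVP//B3LYP-D3(BJ)/def2-SVP in the gas phase, unless something else is named, and a barrier is counted from the minimum at the reactant end of the path. Between the two ends the calculation finds a 48.1 kcal/mol reaction energy in electronic energy between the minima at the two ends of the path at ωB97M-V/def2-TZVP//B3LYP-D3(BJ)/def2-SVP in the gas phase. The climb to the saddle point is a barrier in electronic energy above the minimum at the reactant end of the path at ωB97M-V/def2-TZVP//B3LYP-D3(BJ)/def2-SVP in the gas phase that comes to 80.8 kcal/mol. As to that height, the blind forecast of 40.0 kcal/mol for the barrier in electronic energy above the minimum at the reactant end of the path at ωB97M-V/def2-TZVP//B3LYP-D3(BJ)/def2-SVP in the gas phase was 40.8 kcal/mol too low.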